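Student: How high is the barrier of this rearrangement, and what number comes out when the level is changed?

Look at the ring of atoms in which the bonds change. In `CO[C:4](=[CH2:5])[O:7][CH2:1]/[CH:9]=[CH:8]/C(C)(C)C` the chain runs C5, C4, O7, C1, C9, C8, and at the saddle point these six reacting atoms form a ring, which the optimised structure has as a boat. Read the drawn structures forward. C5 is the methylene end of the double bond at C4, and C8 is the alkene carbon that bears the tert-butyl group. The new bond C5-C8 forms, and O7-C1 breaks. Around them the other four bonds shift: C4-O7 rises to a double bond, C1-C9 rises to a double bond, C5-C4 drops to a single bond, and C9-C8 drops to a single bond. The product is `CO[C:4]([CH2:5][C@H:8](C(C)(C)C)[CH:9]=[CH2:1])=[O:7]`, a methyl ester with a vinyl group on C8.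

Now an energy is needed, and with it a convention: what follows is electronic energy at B3LYP-D3(BJ)/def2-SVP in the gas phase wherever nothing else is named, with each barrier counted from the reactant at its lowest located minimum. The climb to the boat saddle point comes out as a barrier of 21.3 kcal/mol in electronic energy above the reactant at its lowest located minimum at B3LYP-D3(BJ)/def2-SVP in the gas phase. Across the whole step the calculation finds a reaction energy of -31.9 kcal/mol in electronic energy between the separate, relaxed molecules of the two sides at B3LYP-D3(BJ)/def2-SVP in the gas phase.

What do the other levels give as single points on these optimised structures? Take the one with the same basis set as the geometry to begin with: going from B3LYP-D3(BJ)/def2-SVP to PBE0-D3(BJ)/def2-SVP//B3LYP-D3(BJ)/def2-SVP, in electronic energy in the gas phase, raises the barrier, counted from the reactant at its lowest located minimum, by 3.4 kcal/mol. Next, going from B3LYP-D3(BJ)/def2-SVP to ωB97X-D/6-311+G(d,p)//B3LYP-D3(BJ)/def2-SVP, in electronic energy in the gas phase, raises the barrier, counted from the reactant at its lowest located minimum, by 4.8 kcal/mol.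

Then come three levels that share one functional and differ in basis set. For the first of them the result is a barrier of 28.3 kcal/mol in electronic energy above the reactant at its lowest located minimum at M06-2X/6-31G(d)//B3LYP-D3(BJ)/def2-SVP in the gas phase. For the second it is a barrier of 27.9 kcal/mol in electronic energy above the reactant at its lowest located minimum at M06-2X/6-311+G(d,p)//B3LYP-D3(BJ)/def2-SVP in the gas phase. For the third it is a barrier of 28.7 kcal/mol in electronic energy above the reactant at its lowest located minimum at M06-2X/def2-TZVP//B3LYP-D3(BJ)/def2-SVP in the gas phase.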